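In `CC[C:9](CC)=[O+:1][O-:6]>>CC[C:9]1(CC)[O:1][O:6]1`, the bond to be made is C9-O6, and C9-O1 drops to a single bond. The step drawn here, read from left to right, is a closure of a carbonyl oxide to a dioxirane. On the left of the arrow, C9 carries two ethyl groups and a double bond to O1. O1 bears a formal positive charge and is joined to O6, which bears a formal negative charge and has no other neighbour. The atoms C9, O1 and O6 thus make an open chain with O1 in the middle, and O6 is the end of that chain. On the right, C9 keeps both ethyl groups and has four single bonds: two to those groups, one to O1 and one to O6. The formal charges are gone from the drawing. The product holds a three-membered ring of one carbon and two oxygen atoms. The oxygen-oxygen bond is drawn single on both sides, and in the drawing nothing breaks. The change lies at C9 and its two oxygen neighbours. What the drawing leaves open is the course of the path between the two structures: its height, the place of its transition state, and the progress of the new bond along the way.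

Two conventions apply to what comes. Here, unless something else is named, an energy here is an electronic energy at B3LYP-D3(BJ)/def2-SVP in the gas phase, and a barrier is counted from the minimum at the reactant end of the path. Likewise, bond orders are Wiberg bond orders in the IAO basis.

The atoms to watch along the path are C9 and O6. 3% into the stretch of the path in which the bonds change, the electronic energy at B3LYP-D3(BJ)/def2-SVP in the gas phase stands at 23.4 kcal/mol above the minimum at the reactant end of the path; C9-O6 is 2.04 Å long (bond order 0.35).

How high is the barrier for the closure of the ring? The calculation gives a 23.5 kcal/mol barrier in electronic energy above the minimum at the reactant end of the path at B3LYP-D3(BJ)/def2-SVP in the gas phase, and beside it stands a 20.8 kcal/mol barrier in electronic energy above the minimum at the reactant end of the path at ωB97M-V/def2-TZVP//B3LYP-D3(BJ)/def2-SVP in the gas phase.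

Where does the transition state lie? The transition state comes at 5% of the stretch of the path in which the bonds change. Judged by how far the bond changes have come, the transition state is early. Along the path the bonds change in one stage.

At which point of the stretch does C9-O6 reach the middle of its change? C9-O6 is half changed at 41% of the stretch of the path in which the bonds change.

The next point to look at again concerns C9 and O6. 52% into the stretch of the path in which the bonds change, the electronic energy at B3LYP-D3(BJ)/def2-SVP in the gas phase stands at 12.9 kcal/mol above the minimum at the reactant end of the path; C9-O6 is 1.76 Å long (bond order 0.68). At 52% of that stretch the path is not yet at its end: the energy there lies 32.3 kcal/mol above the minimum at the product end of the path. The step has a reaction energy of -19.4 kcal/mol in electronic energy between the minima at the two ends of the path at B3LYP-D3(BJ)/def2-SVP in the gas phase.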